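`C/[N:4]=[C:1](\C)[CH-:7][N+:6]#[C:3]c1cccc(C(F)(F)F)c1`

The bonds to be made or altered in this step are C3-N4, C7-C1, C3-N6 and C1-N4, each read from the labelled reaction `C/[N:4]=[C:1](\C)[CH-:7][N+:6]#[C:3]c1cccc(C(F)(F)F)c1>>C[n:4]1[c:1](C)[cH:7][n:6][c:3]1-c1cccc(C(F)(F)F)c1`.

As drawn, from left to right, this step is a ring closure of a C-imidoyl nitrile ylide to an imidazole.

The reacting atoms of the reactant form an open chain running N4, C1, C7, N6, C3. N4 carries a methyl group and is double-bonded to C1. C1 carries a second methyl group and is single-bonded to C7. C7 carries one hydrogen and the formal negative charge, and it is single-bonded to N6. N6 carries the formal positive charge and is triple-bonded to C3. C3, at the far end of the chain, carries a benzene ring, and that ring has a trifluoromethyl group meta to the carbon attached to C3. The two formal charges stand on neighbouring atoms, C7 and N6, so the molecule is neutral overall. N4 and C3, the two ends of the chain, share no bond in the reactant.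

C3-N4 forms, and this new bond joins the two ends of the chain. C7-C1 gains double-bond character. C1-N4, drawn double in the reactant, and C3-N6, drawn triple, are both drawn as ring bonds of the imidazole in the product. The drawn product holds a new five-membered ring, closed through C3-N4, and it carries no formal charges. In that ring N4 and C1 each bear a methyl group, C7 bears its hydrogen, C3 bears the substituted benzene ring, and N6 bears no substituent. The benzene ring, the trifluoromethyl group and the two methyl groups stand outside the reacting chain, and their own bonds are drawn alike on both sides of the reaction.

B3LYP-D3(BJ)/def2-SVP for energies, geometries and harmonic frequencies alike, an ideal gas at 298.15 K and 1 atm; in this class one molecule passes through the saddle point, and barriers count from the reactant at its lowest located minimum. Added here are the changes in zero-point energy and thermal enthalpy and the entropy term, which is minus the temperature times the change in entropy. In electronic energy 1.1 kcal/mol, in free energy 1.6 kcal/mol: this reaction's correction comes to +0.5 kcal/mol. By itself the entropy term is +1.2 kcal/mol: on one molecule's way to the saddle point, translation and nearly all rotation stay as they were. In the 43 reactions counted for this class the median correction is +0.7 kcal/mol, four in five from +0.2 kcal/mol to +1.1 kcal/mol; here it lies inside that range. Among these reactions a correction of +0.7 kcal/mol brought the electronic barrier to the one in free energy, within a margin of 0.5 kcal/mol, in at least four cases in five. This reaction's own sum, 1.8 kcal/mol, misses the computed 1.6 kcal/mol by 0.2 kcal/mol: inside the margin.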